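Let's put the starting structure on the board: `O=[C:9]1[CH:3]=[CH:1][C@@:2]1(F)C1CC1`. The ring has four carbons and carries a carbonyl group. C9 is the carbonyl carbon, C3 and C1 hold the double bond of the ring, and C2 carries both the fluorine and the cyclopropyl group. Both of our paths leave from this one molecule, and both open the ring to a ketene.

The list of bond changes is common to the two paths. C9-C2 breaks. C9-C3 rises to a double bond, C1-C2 rises to a double bond, and C3-C1 drops to a single bond. Written out with labels, the Z-alkene path is `O=[C:9]1[CH:3]=[CH:1][C@@:2]1(F)C1CC1>>O=[C:9]=[CH:3]/[CH:1]=[C:2](\F)C1CC1`, and the E-alkene path is `O=[C:9]1[CH:3]=[CH:1][C@@:2]1(F)C1CC1>>O=[C:9]=[CH:3]/[CH:1]=[C:2](/F)C1CC1`.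

The fork lies in the arrangement at C1-C2. C2 keeps its two groups and C1 keeps its hydrogen, and the question is how they stand across the new double bond. In the Z-alkene the fluorine and C3 stand on the same side of that bond, and in the E-alkene they stand on opposite sides. The first path ends at `O=C=C/C=C(\F)C1CC1`, the second at `O=C=C/C=C(/F)C1CC1`.

One molecule, two products, and the same bonds on the list: what do we need to ask? How far has each path come at its transition state? How high is each barrier above the shared reactant? Which of the two ketenes lies lower in energy?

Let's walk each path up to its saddle point. The bond to watch on both is C9-C2, the one bond on our list that breaks outright. We need a yardstick for bonds and atoms, and here it is: the bond orders are of Wiberg's kind, in the IAO basis and the charges are IAO charges, at B3LYP-D3(BJ)/def2-SVP. Where along the path does each saddle point stand? The transition state is central in both paths.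

Now for the heights, and with them our convention: the level is ωB97M-V/def2-TZVP//B3LYP-D3(BJ)/def2-SVP in the gas phase and the energies are given in electronic energy, unless something else is named; a barrier is counted from the reactant at its lowest located minimum. Set the two saddle points side by side in the calculation: from the Z-alkene path to the E-alkene path the barrier in electronic energy above the reactant at its lowest located minimum at ωB97M-V/def2-TZVP//B3LYP-D3(BJ)/def2-SVP in the gas phase goes down by 7.7 kcal/mol, from 36.2 kcal/mol to 28.5 kcal/mol. The E-alkene path is favoured over the Z-alkene path, of the paths computed.

What sets the two transition states apart? We look at the breaking bond and at the atoms on either side of it. The two paths are about the same in the share of its change in bond order that C9-C2 has made, the charge on C9 and the charge on C2, all at the transition state.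

Now the products, the two ketenes, each taken against the shared reactant. The reaction energy in electronic energy between the separate, relaxed molecules of the two sides at ωB97M-V/def2-TZVP//B3LYP-D3(BJ)/def2-SVP in the gas phase on the E-alkene path, -3.0 kcal/mol, is higher than that on the Z-alkene path, -5.8 kcal/mol.

One more pair of barriers belongs on the board, from the method that optimised the structures. The barrier in electronic energy above the reactant at its lowest located minimum at B3LYP-D3(BJ)/def2-SVP in the gas phase on the Z-alkene path, 31.8 kcal/mol, is higher than that on the E-alkene path, 24.6 kcal/mol.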